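In `C[C:4](=[CH2:3])[CH-:2][N+:6]#[C:7]c1ccc([N+](=O)[O-])cc1>>C[C:4]1=[CH:2][N:6]=[C:7](c2ccc([N+](=O)[O-])cc2)[CH2:3]1`, the reactant is a nitrile ylide built around C2, N6 and C7. C2 is the carbanion carbon and bears one hydrogen. N6 carries the positive charge and stands between C2 and C7, with a triple bond to C7. On C7 sits a phenyl ring, which has a nitro group in the para position to C7. The other neighbour of C2 is C4, an alkene carbon: C4 bears a methyl group and is double-bonded to C3, a terminal methylene carbon. C3 and C7 are the two ends of an open chain of five atoms, running C3, C4, C2, N6, C7. The step closes this chain: the new bond C7-C3 forms between its two ends. In the same step, C4-C3 drops to a single bond, C2-C4 rises to a double bond, and C7-N6 drops from a triple to a double bond. The product contains a new five-membered ring of C2, C4, C3, C7 and N6, in which C3 is a ring methylene between C4 and C7, and the formal charges on C2 and N6 are gone.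

We have computed 53 reactions of this reaction's class ourselves and counted them into a card (a summary in numbers, counted over reactions of one class); as drawn, each of them is a 1,5-electrocyclisation of a C-vinyl nitrile ylide; these reactions all start from a nitrile ylide with a prop-1-en-2-yl group on the carbanion carbon and a carbon group on the nitrile carbon, a C-vinyl nitrile ylide with methyl on the nitrile carbon and a group on the inner carbon of the vinyl group or a C-vinyl nitrile ylide with a para-substituted phenyl ring on the nitrile carbon. The setting: electronic energy, ωB97M-V/def2-TZVP//B3LYP-D3(BJ)/def2-SVP, the gas phase; a barrier is measured from the minimum at the reactant end of the path. The card's barriers have a median of 9.9 kcal/mol; eight of ten lie between 9.1 kcal/mol and 10.8 kcal/mol. Estimating each member by the median of all the others gives a mean absolute error of 0.6 kcal/mol, and 100% of the members come out within two kcal/mol. For this reaction, left out of the count, the card says 9.9 kcal/mol. Computed, this reaction's barrier comes to 8.2 kcal/mol. Held against the range that eight in ten of the card's barriers fill, this barrier lies under its lower end. The estimate missed by 1.7 kcal/mol, too high; that is larger than the card's mean error of 0.6 kcal/mol. At the saddle point, C7-C3: between 2.43 Å and 2.46 Å in eight of ten of the card's reactions, 2.45 Å by the card's estimate, 2.46 Å in the calculation.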